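Notes to self on the nitrile oxide plus enone cycloaddition, starting at the reactant end where every bond is still as drawn. The two partners are `N#C[C:2]#[N+:8][O-:1]` and `COC(=O)[C:9]1=[CH:7]CCC1=O`. In the nitrile oxide, C2 carries a cyano group and is triply bonded to N8, which bears the formal positive charge; O1 on the other side of N8 bears the negative one. In the enone, C9 and C7 are the two alkene carbons inside a five-membered carbocycle. C9 carries the methyl ester group and sits next to the ring ketone. C7 carries a hydrogen and is joined to a methylene.

The product is `COC(=O)[C@:9]12C(=O)CC[C@H:7]1[O:1][N:8]=[C:2]2C#N`. Reading it against the reactants: C2-C9 forms and O1-C7 forms, so two new bonds in all. C2-N8 drops to a double bond. C9-C7 drops to a single bond. The new heterocycle contains O1, N8, C2, C9 and C7 and shares the C9-C7 edge with the carbocycle. C9 ends up quaternary, C7 keeps its hydrogen. At the saddle point the reacting atoms form a ring of five atoms, and a carbonyl group conjugated with the reacting double bond is turned s-cis to that bond.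

Questions to carry along the path. Where in the bond-changing stretch does the transition state lie? How high is it? How far has each of the two new bonds come there? Do the bond changes happen in one stage or in several?

Conventions, so I do not mix things up later: unless something else is named, an energy here is an electronic energy at B3LYP-D3(BJ)/def2-SVP in the gas phase, and a barrier is counted from the complex of the two partners. Also, bond orders are Wiberg bond orders in the IAO basis.

Overall shape of the path: along the path the bonds change in one stage.

Now the top of the profile. What to look at there is the pair of gaps, carbon to carbon on the ester-bearing side and oxygen to carbon on the side with the hydrogen. According to the calculation, at 34% of the stretch of the path in which the bonds change the electronic energy at B3LYP-D3(BJ)/def2-SVP in the gas phase is 17.5 kcal/mol above the complex of the two partners, with C2-C9 at 2.24 Å (bond order 0.26), O1-C7 at 2.21 Å (0.26). This point is the saddle point itself: the transition state lies at 34% of the stretch of the path in which the bonds change. As a verdict on position, judged by how far the bond changes have come, the transition state is early. On the pair of forming bonds, at the transition state, O1-C7 and C2-C9 are about equally far along.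

Height of the climb: the geometry's own level has a barrier in electronic energy above the complex of the two partners at B3LYP-D3(BJ)/def2-SVP in the gas phase that comes to 17.5 kcal/mol. A single-point check on the same geometries yields a barrier in electronic energy above the complex of the two partners at ωB97M-V/def2-TZVP//B3LYP-D3(BJ)/def2-SVP in the gas phase that comes to 19.2 kcal/mol.

Next marker for each new bond is its midpoint. For the carbon-carbon contact, C2-C9 reaches half of its change at 51% of the stretch of the path in which the bonds change. For the oxygen-carbon contact, O1-C7 reaches half of its change at 52% of that stretch.

Last stop is a point toward the product end of the stretch. Things to check there are the same two distances, their bond orders, and where the energy stands against the complex. The computed path shows that at 77% of the stretch of the path in which the bonds change the electronic energy at B3LYP-D3(BJ)/def2-SVP in the gas phase is 5.2 kcal/mol below the complex of the two partners, with C2-C9 at 1.74 Å (bond order 0.79), O1-C7 at 1.81 Å (0.68).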